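Shown `c1ccc([CH:5]=[N+:2]=[N-:9])cc1.C[C:4]#[C:3]CC#N>>C[C:4]1=[C:3](CC#N)[C@@H:5](c2ccccc2)[N:2]=[N:9]1`, the forecaster pictured the diazo compound as a three-atom unit whose two ends, C5 and N9, would reach across to the alkyne carbons C3 and C4. The step drawn here, read from left to right, is a 1,3-dipolar cycloaddition of a diazo compound to an alkyne. Partner A is `[N-:9]=[N+:2]=[CH:5]c1ccccc1`, which bears N2, C5 and N9, and partner B is `C[C:4]#[C:3]CC#N`, which bears C3 and C4. In the drawing, C5 carries the phenyl group and one hydrogen. C4 carries a methyl group, and C3 carries a methylene that leads on to the cyano group. Two bonds form, C5-C3 and N9-C4, and the product is a five-membered ring of C5, N2, N9, C4 and C3. C5-N2 drops to a single bond, and the triple bond between C3 and C4 is drawn as a double bond in the ring.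

The forecaster reasoned that C5 would be the nucleophilic end of the unit. It thought that the phenyl group would settle the diazo compound through conjugation and would push the barrier up. The forecaster judged that the alkyne would be essentially unactivated. It expected the substituents on both alkyne carbons to add to the cost as the triple bond bends. The forecaster guessed a figure for the barrier from these points. The forecaster reasoned that the cyano group would pull only inductively through the methylene and would leave C3 slightly more electrophilic than C4, a ranking that is probably mistaken, since such a pull tends to make the far carbon, C4, the more electrophilic one. It reasoned from its own ranking that this pull should make C5-C3 the shorter contact at the transition state. The forecaster assumed that both forming bonds would still be long there, and it guessed a length for each. The forecaster judged that the alkyne would be only mildly bent, that both bonds would be nowhere near their final lengths and that the transition state would be central.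

That is as far as the structures go. In the calculation, the path has a single stage. Energies come next, and here the level is ωB97M-V/def2-TZVP//B3LYP-D3(BJ)/def2-SVP in the gas phase, energies are told in electronic energy and a barrier is measured from the complex of the two partners, save where something else is named. The first thing a chemist asks of a ring closure is what it pays back. The calculation reports a reaction energy that comes to -46.9 kcal/mol between the minima at the two ends of the path, in electronic energy at ωB97M-V/def2-TZVP//B3LYP-D3(BJ)/def2-SVP in the gas phase.

Then comes the price of getting there. How high is the pass? One figure is a 10.6 kcal/mol barrier above the separated molecules, in electronic energy at B3LYP-D3(BJ)/def2-SVP in the gas phase. The second figure is a 22.5 kcal/mol barrier above the complex of the two partners, in electronic energy at ωB97M-V/def2-TZVP//B3LYP-D3(BJ)/def2-SVP in the gas phase. The blind forecast of 22.0 kcal/mol for the barrier in electronic energy above the complex of the two partners at ωB97M-V/def2-TZVP//B3LYP-D3(BJ)/def2-SVP in the gas phase proved 0.5 kcal/mol too low, which counts as a hit.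

Now to what each molecule pays at that pass. The bill for pulling each partner into its transition-state shape comes next: the electronic distortion energy of partner B at B3LYP-D3(BJ)/def2-SVP in the gas phase, 12.2 kcal/mol, is smaller than that of partner A, 18.1 kcal/mol. Set against that bill is an electronic interaction energy of -19.8 kcal/mol between the two distorted partners at the transition state at B3LYP-D3(BJ)/def2-SVP in the gas phase.

A look at the frontier orbitals is the next stop. Partner A brings the HOMO of partner A at -5.6 eV at B3LYP-D3(BJ)/def2-SVP and the LUMO of partner A at -1.7 eV at B3LYP-D3(BJ)/def2-SVP. Partner B brings the HOMO of partner B at -7.5 eV at B3LYP-D3(BJ)/def2-SVP and the LUMO of partner B at 0.3 eV at B3LYP-D3(BJ)/def2-SVP. Across the two pairings, the gap from the HOMO of partner A to the LUMO of partner B at B3LYP-D3(BJ)/def2-SVP, 5.9 eV, and the gap from the HOMO of partner B to the LUMO of partner A at B3LYP-D3(BJ)/def2-SVP, 5.8 eV, are about the same.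

What does the pass look like in the optimised structure? The carbon-carbon contact comes first, and the saddle point has C5-C3 at 2.26 Å at the transition state. The forecast of 2.25 Å for C5-C3 proved 0.01 Å too short, which counts as a hit. The finished ring has C5-C3 at 1.50 Å at the product end of the path. The other contact appears as N9-C4 at 2.27 Å at the transition state. The forecast of 2.45 Å for N9-C4 proved 0.18 Å too long. The finished ring has N9-C4 at 1.44 Å at the product end of the path.

The electrons are what remain to be read. For these, the bond orders are of Wiberg's kind, in the IAO basis and the charges are IAO charges, at B3LYP-D3(BJ)/def2-SVP. Molecule by molecule, partner A has given up 0.09 e of charge at the transition state, and partner B has taken up 0.09 e of charge at the transition state. Atom by atom, the calculation has C5 with a charge of -0.22 e at the reactant end of the path and C5 with a charge of -0.13 e at the transition state. The end nitrogen of the diazo unit has N9 with a charge of -0.14 e at the reactant end of the path and N9 with a charge of -0.10 e at the transition state.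

On the two new bonds, the bond order of C5-C3 at the transition state, 0.29, and that of N9-C4, 0.27, are about the same. Among the bonds already present in the partners, the calculation has a bond order of 1.27 for C5-N2 at the transition state, a bond order of 2.48 for C3-C4 and a bond order of 2.28 for N9-N2.

How far along the path does that put the step? C5-C3 stands at 29% of its change in bond order, and N9-C4 stands at 25% of its change in bond order. On average the two forming bonds stand at 27% of their change in bond order. The blind forecast that the transition state would be central does not hold: the transition state is early.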